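Start from the drawing and take nothing else on trust: `[H]/N=[C:6](/C)[CH:3]1[CH:8]=[C:1]1C>>[H]/N=[C:6](/C)[C:1]1(C)[CH:8]=[CH:3]1`. Each side holds a three-membered carbon ring with one double bond. On the left, C3 bears a hydrogen and the imine carbon C6, and C6 carries a methyl group and the nitrogen. C1 bears a methyl group and is doubly bonded to C8, which bears a hydrogen. On the right, C6 sits on C1 beside that methyl group, and the double bond lies between C3 and C8. Which bonds have to change? C6-C1 forms and C3-C6 breaks, while C3-C8 rises to a double bond and C1-C8 drops to a single bond. The hydrogen stays on C3 and the methyl group stays on C1.

From the structures one would expect a single concerted stage through one bridged transition state, with C6 partly bonded to both C3 and C1. The forecaster reasoned that the step would be close to thermoneutral, so the transition state should sit near the midpoint. It expected C3-C6 to break and C6-C1 to form at the same moment, with neither bond leading. The forecaster argued that disturbing the ring double bond would cost energy, and that the pi system of the migrating group would lower that cost.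

Terms next: unless something else is named, an energy here is an electronic energy at B3LYP-D3(BJ)/def2-SVP in the gas phase, and a barrier is counted from the minimum at the reactant end of the path. Likewise, bond orders are Wiberg bond orders in the IAO basis and charges are IAO charges.

Where do C3-C6 and C6-C1 stand on the way up? At 26% of the stretch of the path in which the bonds change the electronic energy at B3LYP-D3(BJ)/def2-SVP in the gas phase is 58.8 kcal/mol above the minimum at the reactant end of the path, with C6-C1 at 2.51 Å (bond order 0.01), C3-C6 at 2.09 Å (0.68).

Does the path break into stages? The blind forecast that the path would run in one stage holds: the path has a single stage.

Where does the transition state lie? The transition state lies at 52% of the stretch of the path in which the bonds change. The blind forecast that the transition state would be central holds: judged by how far the bond changes have come at the transition state, 50% on average (under 40% early, over 60% late), the transition state is central; the per cent of the stretch says where it lies on the way, which is another measure.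

Do C3-C6 and C6-C1 really change in step? The blind forecast that the two bonds would change together along the path does not hold: along the path C6-C1 lags behind C3-C6. C3-C6 is half changed at 36% of the stretch of the path in which the bonds change, and C6-C1 is half changed at 67% of that stretch.

How high is the pass between C3 and C1? The calculation arrives at a barrier in electronic energy above the minimum at the reactant end of the path at ωB97M-V/def2-TZVP//B3LYP-D3(BJ)/def2-SVP in the gas phase that comes to 87.1 kcal/mol. Beside it stands a barrier in electronic energy above the minimum at the reactant end of the path at B3LYP-D3(BJ)/def2-SVP in the gas phase that comes to 81.2 kcal/mol. The blind forecast of 36.0 kcal/mol for the barrier in electronic energy above the minimum at the reactant end of the path at B3LYP-D3(BJ)/def2-SVP in the gas phase came out 45.2 kcal/mol too low.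

What do C6-C1 and C3-C6 look like on the far side of the pass? At 73% of the stretch of the path in which the bonds change the electronic energy at B3LYP-D3(BJ)/def2-SVP in the gas phase is 64.2 kcal/mol above the minimum at the reactant end of the path, with C6-C1 at 2.10 Å (bond order 0.62), C3-C6 at 2.50 Å (0.01). At 73% of that stretch the path is not yet at its end: the energy there lies 57.7 kcal/mol above the minimum at the product end of the path. The calculation closes with a reaction energy of 6.5 kcal/mol in electronic energy between the minima at the two ends of the path at B3LYP-D3(BJ)/def2-SVP in the gas phase. At this level the step is more uphill than the forecaster's guess of close to thermoneutral.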